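How does the radical carbon meet the alkene in `C([CH2:4])(=O)N(C1=C(C[C@H](c2ccccc2)N([C@@H](C)c2ccc(cc2)N)C1=O)C)CCC.[CH:9](=[CH2:1])C#N>>[CH:9]([CH2:1][CH2:4]C(=O)N(CCC)C1=C(C)C[C@H](c2ccccc2)N([C@@H](C)c2ccc(N)cc2)C1=O)C#N`, and what is the barrier?

Look first at what is drawn. C4 is a methylene carbon with an unpaired electron, and it is bonded to the carbonyl carbon of an amide whose nitrogen carries a propyl group and a ring. C1 is the bare methylene end of the alkene in the acrylonitrile, and its neighbour C9 carries the cyano group. One bond forms, C4-C1, and C1-C9 drops to a single bond; the unpaired electron then stands on C9 beside the cyano group. What happens here is an attack of a carbon radical on an alkene bearing an acceptor group.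

The forecaster reasoned that the carbonyl group would spread the spin at C4 and that reaching the transition state would cost some of that stabilisation. It thought that polar assistance would be slight. It reasoned that the large substrate could bind the acrylonitrile and that losing some of that binding at the saddle point would add a little to the barrier. The forecaster reasoned that a clearly exothermic addition should have an early transition state with a long C4-C1 bond.

Now to the geometry. The alkene of the acrylonitrile shows C1-C9 at 1.33 Å at the path's start. Next come a C4-C1 distance of 2.26 Å in the transition structure and a C1-C9 distance of 1.36 Å in the transition state. Turning to the distance, the forecast of 2.29 Å for C4-C1 ended up 0.03 Å too long. The new bond then shows C4-C1 at 1.55 Å at the product end of the path, with a C1-C9 distance of 1.49 Å at the product end.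

Now the energy. The source of both energies and geometries is a neural network potential, OrbMol v2. Gas-phase electronic energy is meant, measured from the complex of the two partners. The step needs a 7.5 kcal/mol barrier. The blind guess of 9.0 kcal/mol for the barrier lay 1.5 kcal/mol too high. Its balance is a -22.3 kcal/mol reaction energy, between the two end minima. The barrier counts from a single conformer and arrangement of the partners, and a lower one may exist. The potential mimics ωB97M-V/def2-TZVPD.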